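Let us put the whole step on the board and read what sits on the reacting atoms: `[CH:3]#[N+:1][O-:7].CS[C:6]1=[CH:4]C(=O)C=CC1=O>>CS[C@:6]12C(=O)C=CC(=O)[C@H:4]1[O:7][N:1]=[CH:3]2`. On the left we have `[CH:3]#[N+:1][O-:7]`, a chain of three heavy atoms. C3 carries one hydrogen besides its link to N1. N1 stands in the middle with a formal positive charge, and O7 stands at the end with a formal negative charge. The other molecule, `CS[C:6]1=[CH:4]C(=O)C=CC1=O`, is a six-membered ring with two carbonyl groups. Its double bond C6-C4 is the one that reacts. C6 carries the methylthio group, C4 carries a hydrogen, and each of these two carbons stands next to a carbonyl carbon. The second ring double bond lies between the two carbonyl groups, and the drawing leaves it alone.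

Now the right-hand side, `CS[C@@:6]12[CH:3]=[N:1][O:7][C@@H:4]1C(=O)C=CC2=O`. Two bonds form: C3-C6 and O7-C4. The carbon end of the chain goes to C6, the ring carbon with the sulfur on it, and the oxygen end goes to C4. C3, N1, O7, C4 and C6 make up a new ring fused to the old one. C6-C4 drops to a single bond. C3-N1 is drawn triple on the left and double on the right, C3 keeps its hydrogen, and the formal charges on N1 and O7 are gone. As drawn, from left to right, this step is a 1,3-dipolar cycloaddition of a nitrile oxide to an alkene.

We want to walk the path, and we fix our terms for it. Unless something else is named, an energy here is an electronic energy at B3LYP-D3(BJ)/def2-SVP in the gas phase and a barrier is counted from the complex of the two partners. The bond orders are of Wiberg's kind, in the IAO basis and the charges are IAO charges. Our eyes go to two pairs of atoms, C3 with C6 and O7 with C4. Once 1% of the stretch of the path in which the bonds change lies behind, the electronic energy at B3LYP-D3(BJ)/def2-SVP in the gas phase has come to 9.9 kcal/mol above the complex of the two partners; C3-C6 measures 2.53 Å (bond order 0.06), O7-C4 measures 2.55 Å (0.05).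

Where does the transition state lie? The transition state is reached at 36% of the stretch of the path in which the bonds change. How high does it stand? The calculation gives a 19.9 kcal/mol barrier at B3LYP-D3(BJ)/def2-SVP in the gas phase, in electronic energy, above the complex of the two partners. Beside that figure we set a 22.0 kcal/mol barrier at ωB97M-V/def2-TZVP//B3LYP-D3(BJ)/def2-SVP in the gas phase, in electronic energy, above the complex of the two partners. How far have the two forming bonds come at the transition state? Early or late is judged here by the bond orders: on average the two forming bonds have come 33% of their way at the transition state (early under 40%, late over 60%), which makes it early; the place on the way, in per cent of the stretch, is a second measure. Along the path the bonds change in one stage.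

We go on along the path and return to the atoms C3 and C6, O7 and C4. Once 99% of the stretch of the path in which the bonds change lies behind, the electronic energy at B3LYP-D3(BJ)/def2-SVP in the gas phase has come to 14.5 kcal/mol below the complex of the two partners; C3-C6 measures 1.53 Å (bond order 0.95), O7-C4 measures 1.58 Å (0.84). The path goes on beyond the point at 99% of that stretch: the energy there is still 5.1 kcal/mol above the minimum at the product end of the path. The step comes to a -19.6 kcal/mol reaction energy at B3LYP-D3(BJ)/def2-SVP in the gas phase, in electronic energy, between the minima at the two ends of the path. On the same geometries the more reliable ωB97M-V/def2-TZVP gives this step a reaction energy of -29.5 kcal/mol.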